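`Cl[C:7]([CH:9]=[CH2:4])=[CH2:6].CN(C)C(=O)C[CH:3]=[O:2]`

Start with what stays the same in both reactions. The diene is `[CH2:4]=[CH:9][C:7](=[CH2:6])Cl` in each, with chlorine on C7, and each partner is an aldehyde whose carbonyl carbon C3 carries a methylene group. The drawn reaction of the dimethylcarbamoyl member is `Cl[C:7]([CH:9]=[CH2:4])=[CH2:6].CN(C)C(=O)C[CH:3]=[O:2]>>CN(C)C(=O)C[C@@H:3]1[CH2:4][CH:9]=[C:7](Cl)[CH2:6][O:2]1`. Two bonds form: C4-C3 forms between a diene end and the carbonyl carbon, and C6-O2 forms between the other diene end and the carbonyl oxygen. The product holds a ring of six atoms: O2, C3, C4, C9, C7 and C6. C3-O2 drops to a single bond, C4-C9 drops to a single bond, C7-C6 drops to a single bond and C9-C7 rises to a double bond. All of this is common to the two reactions as drawn.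

What has changed? One group, on that methylene carbon: the dimethylcarbamoyl group in one partner, `CN(C)C(=O)C[CH:3]=[O:2]`, and the pentafluorophenyl group in the other, `[O:2]=[CH:3]Cc1c(F)c(F)c(F)c(F)c1F`. The methylene carbon stands between the group and C3, and it gains no bond and loses none. The varied group sits one atom removed from the reacting atoms.

What has to be known, then? Does a group at that distance reach the barrier at all? Does it touch C4-C3, the bond at the carbon it stands nearest to, or C6-O2, the bond at the oxygen? Does it alter the energy of the whole step?

Any barrier needs its terms: the level is ωB97M-V/def2-TZVP//B3LYP-D3(BJ)/def2-SVP in the gas phase, the energies are given in electronic energy and a barrier is counted from the separated molecules, unless something else is named. On the barrier itself, the calculation finds that going from the dimethylcarbamoyl member to the pentafluorophenyl member lowers the barrier in electronic energy above the separated molecules at ωB97M-V/def2-TZVP//B3LYP-D3(BJ)/def2-SVP in the gas phase by 1.6 kcal/mol, from 25.9 kcal/mol to 24.3 kcal/mol.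

A number for the barrier leaves the structures still to be examined. Each member's transition state has to be looked at, with the bonds taken singly: how long is C4-C3 in each, how long is C6-O2, how much of its change has each made, and how evenly do the two go? Progress needs a measure: the bond orders are of Wiberg's kind, in the IAO basis, at B3LYP-D3(BJ)/def2-SVP. In the optimised structures, the two members are about the same in the C4-C3 distance, the C6-O2 distance, the mean share of their change in bond order that the two forming bonds have made and the synchronicity, all at the transition state.

A sceptic asks next where on the path each saddle point stands. The transition state is central in both members.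

Then the end of the step, with the ring closed, is still open. As computed, the reaction energy in electronic energy between the separate, relaxed molecules of the two sides at ωB97M-V/def2-TZVP//B3LYP-D3(BJ)/def2-SVP in the gas phase for the dimethylcarbamoyl member, -29.1 kcal/mol, and that for the pentafluorophenyl member, -29.6 kcal/mol, are about the same.

One question remains. Is the pair of barriers a matter of the level used for the energies alone? The calculation has it that the barrier in electronic energy above the separated molecules at B3LYP-D3(BJ)/def2-SVP in the gas phase for the pentafluorophenyl member, 16.7 kcal/mol, is lower than that for the dimethylcarbamoyl member, 20.3 kcal/mol.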